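Take `C[C:5]([CH:3]=[CH2:9])=[CH2:4].NC(=O)[CH:8]=[CH2:2]>>C[C:5]1=[CH:3][CH2:9][C@@H:8](C(N)=O)[CH2:2][CH2:4]1` and start with the bonds that have to be made: C9-C8 is a new bond, and so is C4-C2. As drawn, from left to right, this step is a Diels-Alder reaction.

What are the two molecules? On the left you have the diene `[CH2:9]=[CH:3][C:5](=[CH2:4])C`, a chain of four carbons running C4, C5, C3, C9, with one double bond from C4 to C5 and another from C3 to C9. A methyl group sits on C5, C3 carries one hydrogen, and C4 and C9 are methylene ends. Its partner, `[CH2:2]=[CH:8]C(N)=O`, is an alkene with two carbons: C8 bears the amide group and one hydrogen, and C2 is a methylene end.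

Which atoms meet? C9, the methylene end beside C3, bonds to C8, the carbon with the amide group. C4, the methylene end beside C5, bonds to C2. Does anything break outright? Nothing does: the four remaining changes are changes of bond order. C9-C3 drops to a single bond. C5-C4 drops to a single bond. C8-C2 drops to a single bond. C3-C5 rises to a double bond. At the saddle point, which is endo and has the amide carbonyl group s-cis to the C8-C2 double bond, the reacting atoms form a ring of six atoms.

Now look at the product, `C[C:5]1=[CH:3][CH2:9][C@@H:8](C(N)=O)[CH2:2][CH2:4]1`. You have a new cyclohexene ring, and its one double bond joins C3 to C5, which keeps the methyl group. C8 is now a stereocentre bearing the amide group, drawn in one configuration.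

Both barriers are electronic energies in the gas phase, counted from the separated molecules, on geometries from B3LYP-D3(BJ)/def2-SVP. The barrier of this step: 16.3 kcal/mol at M06-2X/def2-TZVP; 17.4 kcal/mol at ωB97M-V/def2-TZVP; the move, +1.1 kcal/mol. That move has a median of +0.7 kcal/mol in its class (3,831 steps computed alike) and runs from -0.2 kcal/mol to +1.2 kcal/mol in eight of ten: this step lies inside that span. In eight of ten or more of these steps the class's median, added to the barrier at M06-2X/def2-TZVP, gave the barrier at ωB97M-V/def2-TZVP to within 0.9 kcal/mol: on a next step of the class computed alike allow for that much. For this step the sum is 17.0 kcal/mol and the barrier at ωB97M-V/def2-TZVP 17.4 kcal/mol: 0.4 kcal/mol apart, within the allowance.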